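`C[CH2:5][OH:1].C[C:8](C)=[N:7]CC#N>>C[CH:5]=[O:1].C[CH:8](C)[NH:7]CC#N`

`C[CH2:5][OH:1].COC[N:7]=[C:8](C)C>>C[CH:5]=[O:1].COC[NH:7][CH:8](C)C`

The two reactions drawn here belong to one class: read from left to right, each is an uncatalysed transfer of two hydrogens from an alcohol to an imine.

What stays the same in both reactions is the alcohol and the reacting core of the imine. The alcohol carries O1 on C5, and a methyl group also stands on C5; H5 sits on C5 and H1 on O1. In the imine, N7 is double-bonded to C8, and C8 carries two methyl groups. In the cyanomethyl member and in the methoxymethyl member alike, two bonds form and two break. H5 passes from C5 to C8: H5-C8 forms and H5-C5 breaks. H1 passes from O1 to N7: H1-N7 forms and O1-H1 breaks. C5-O1 rises to a double bond, and C8-N7 drops to a single bond. The one group that is changed stands directly on N7, an atom that gains a bond. In the cyanomethyl member, N7 bears a methylene carrying a cyano group; in the methoxymethyl member, it bears a methylene carrying a methoxy group. Each reaction gives an aldehyde, with O1 double-bonded to C5, and a secondary amine, in which N7 holds the former H1 and C8 holds the former H5.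

Both members' barriers are counted from the separated molecules; each structure is optimised at B3LYP-D3(BJ)/def2-SVP, and the harmonic frequencies are computed on it at the same level; all barriers here come from one level, B3LYP-D3(BJ)/def2-SVP, in the gas phase; no lower barrier is named where the two lie within 1.0 kcal/mol; for the free energies every molecule counts as an ideal gas at 1 atm and 298.15 K; at the saddle point the two molecules move as one: of two molecules' translation and rotation only one molecule's is left, and the free energy counts that loss where the electronic energy does not. In electronic energy the calculation gives 17.5 kcal/mol for the cyanomethyl member and 14.9 kcal/mol for the methoxymethyl member: the two lie 2.6 kcal/mol apart, and the methoxymethyl member has the lower barrier. For the cyanomethyl member the barrier in free energy is 29.3 kcal/mol, for the methoxymethyl member it is 27.7 kcal/mol; between the two lies a gap of 1.6 kcal/mol, the methoxymethyl member being the lower. With the change of the kind of energy the cyanomethyl member's barrier moves by +11.8 kcal/mol and the methoxymethyl member's by +12.8 kcal/mol; with its sign, as the methoxymethyl member's barrier less the cyanomethyl member's, the gap reads -2.6 kcal/mol and then -1.6 kcal/mol: a move of 1.0 kcal/mol. Across 192 counted pairs of 189 reactions in this class, the median size of a barrier's move is 10.4 kcal/mol, that of a gap's move 0.4 kcal/mol; 1.0 kcal/mol or less is the move of eight gaps in ten; the order that is called in electronic energy, in 103 pairs, stands in free energy in 88, is turned round in none and is too close to call in 15; this pair is among those counted. Where a further pair of the class comes in, the gap in free energy is estimated as the gap in electronic energy, plus or minus 1.0 kcal/mol in eight cases of ten; the barriers themselves move at least twice as far: 10.4 kcal/mol in the median against 0.4 kcal/mol; the 1.0 kcal/mol comes from the spread of the gaps' moves and says nothing of the error of the harmonic treatment. This pair's gap moves by 1.0 kcal/mol, within the allowance of 1.0 kcal/mol; the order of the two holds, with the methoxymethyl member the lower in electronic energy as in free energy.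

How often such an estimate holds was counted on some computed cases of the class; for further cases it may hold less often.

Outside that comparison, on the same geometries, the more reliable ωB97M-V/def2-TZVP gives electronic barriers of 29.1 kcal/mol for the cyanomethyl member and 27.0 kcal/mol for the methoxymethyl member.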